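Which bonds change in the step `C1[C@@H]2[CH2:7][C@@H:6]2[O:3]1>>C1[C@H]([CH3:7])[C-:6]=[O+:3]1`, and how far is its barrier corrected? This step is classed by the bonds that change in it: a carbon-hydrogen bond forms, a carbon-carbon bond breaks, a carbon-hydrogen bond breaks and a carbon-oxygen single bond becomes a double bond; the other members are steps that start from one molecule, taken from two public data sets and computed anew, that share this pattern. For the class it counts which bonds change and which of them share an atom, nothing else in the molecule; no member has more than 10 non-hydrogen atoms.

The C7-H6 bond has to be made, the C6-H6 and C7-C6 bonds have to be broken, and O3-C6 rises to a double bond. The reactant is a bicycle of five ring atoms: a three-membered all-carbon ring and a four-membered ring holding one oxygen, which share one carbon-carbon bond. C6 is one end of that shared bond, and a methine carbon is the other. Besides the methine carbon, C6 bears H6, O3 and C7. C7 is a methylene carbon bonded to C6 and to the methine carbon. O3 links C6 to an unlabelled methylene carbon, itself bonded to the methine carbon. The product has one ring, of four atoms. In it, C7 and H6 belong to a new methyl group on the methine carbon, C6 bears no hydrogen and a formal negative charge, and O3, doubly bonded to C6, bears a formal positive charge.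

In this class one molecule passes through the saddle point; its barriers here are measured from the minimum at the reactant end of the path, at B3LYP-D3(BJ)/def2-SVP, gas phase, on that level's own geometries and harmonic frequencies. A barrier with zero-point energy is the electronic barrier plus the change in the energy that vibrations retain at absolute zero. -3.5 kcal/mol: that is the correction of this step, whose barrier is 55.3 kcal/mol in electronic energy and 51.8 kcal/mol with zero-point energy. The class is counted over 199 steps: their median correction is -4.3 kcal/mol, and four in five of them fall between -5.3 kcal/mol and -3.2 kcal/mol; the step told here lies inside that range. With 4.3 kcal/mol taken off, the electronic barrier met the barrier with zero-point energy within 1.1 kcal/mol in at least four of five counted steps; the same serves for a further step of the class. On this step the rule predicts 51.0 kcal/mol, the calculation finds 51.8 kcal/mol, 0.8 kcal/mol away, inside the margin.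

How often such an estimate holds was counted on some computed cases of the class; for further cases it may hold less often.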